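The groups at the reacting atoms can be read directly from the two partners as drawn. In `CC[C:2]#[N+:7][O-:8]` the carbon C2 carries an ethyl group and is joined by a triple bond to N7, which bears a formal positive charge; N7 is joined in turn to O8, which bears a formal negative charge. In `CO[C:5]1=[CH:3]CCC1=O` the reacting double bond is C3-C5, and it lies inside a five-membered carbon ring. Its two ends carry different groups. C5 carries a methoxy group and is bonded directly to the ketone carbonyl carbon of the ring. C3 carries one hydrogen and is bonded to a ring methylene group. The reaction as drawn is `CC[C:2]#[N+:7][O-:8].CO[C:5]1=[CH:3]CCC1=O>>CC[C:2]1=[N:7][O:8][C@@:5]2(OC)C(=O)CC[C@@H:3]12`. As drawn, from left to right, this step is a 1,3-dipolar cycloaddition of a nitrile oxide to an alkene.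

Two bonds form between the partners. C2-C3 is a new bond that joins the ethyl-bearing carbon of the nitrile oxide to the hydrogen-bearing end of the alkene. O8-C5 is a new bond that joins the oxygen of the nitrile oxide to the methoxy-bearing end. Every atom of the two partners stays in the product, `CC[C:2]1=[N:7][O:8][C@@:5]2(OC)C(=O)CC[C@@H:3]12`. There C3-C5 drops to a single bond, and C2-N7 is drawn as a double bond where the reactant has a triple bond. The formal charges on N7 and O8 are absent from the product as drawn. C2, N7, O8, C5 and C3 lie in one new ring, which shares C3-C5 with the carbon ring of the ketone.

The surroundings of the new bonds can also be read from the product. C5 carries no hydrogen: its four neighbours are O8, the methoxy oxygen, the ketone carbonyl carbon and C3. C3 keeps its hydrogen and has C2, C5 and the ring methylene carbon as its other neighbours. The ethyl group stays on C2, and the ketone stays next to C5. C3 and C5 are both drawn as stereocentres in the product. At the saddle point the reacting atoms form a ring of five atoms.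

Energies are electronic, at B3LYP-D3(BJ)/def2-SVP in the gas phase, counted from the complex of the two partners; how far a bond has come means the share made of its change in Wiberg bond order between the path's two ends. 10.8 kcal/mol is the barrier, -33.5 kcal/mol the reaction energy. The saddle point has C2-C3 at 2.16 Å (bond order 0.31) and O8-C5 at 2.57 Å (bond order 0.11). At the saddle point the two forming bonds have come 22% of their way on the mean; its class, 1,461 steps computed alike, has a median of 26%, with eight of ten from 21% to 31%: this step lies at the lower edge of that span, within a point of its end. Of these steps the half with a reaction energy of -34.6 kcal/mol or under has its saddle points at a median of 24%, the other half at 29%: in this class the bonds have come less far at the saddle points of the more downhill steps; this step is of the less downhill half. Its class beside two others computed alike, in the order of their median reaction energies; each gives that median and the median of how far the bonds have come at the saddle points: this step's class, 1,461 steps: -34.6 kcal/mol, 26%; a 1,3-dipolar cycloaddition of a sulfine (a thiocarbonyl oxide) to an alkene, 299 steps: -30.6 kcal/mol, 37%; an azide-tetrazole ring closure, 382 steps: +0.9 kcal/mol, 36%. Within 5 points of the median of this step's class: there lie eight of ten or more of its steps, and so much a next step of the class has to allow for; less far the more downhill that next step is. For steps of this kind the more reliable ωB97M-V/def2-TZVP puts the reaction energy about 10 kcal/mol lower than B3LYP-D3(BJ)/def2-SVP does, which would make it about -44 kcal/mol for this step. ωB97M-V/def2-TZVP also gives this step a barrier of 15.1 kcal/mol, though it may overshoot there. At ωB97M-V/def2-TZVP the median reaction energy for this step's class would be about -45 kcal/mol in place of -34.6 kcal/mol. At ωB97M-V/def2-TZVP the median reaction energy for the 1,3-dipolar cycloaddition of a sulfine to an alkene would be about -27 kcal/mol in place of -30.6 kcal/mol. At ωB97M-V/def2-TZVP the median reaction energy for the azide-tetrazole ring closure would be about -5 kcal/mol in place of +0.9 kcal/mol, so over half of the steps counted for it are downhill, not uphill.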